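One bond has to break and three others have to change their order, and the drawn reaction shows which: `CO[C@@H:4]1[CH:7]=[C:8](c2ccoc2)[C:3]1=O>>CO/[CH:4]=[CH:7]\[C:8](c1ccoc1)=[C:3]=O`. C3-C4 breaks. C3-C8 rises to a double bond, C7-C4 rises to a double bond, and C8-C7 drops to a single bond. The four-membered ring is made of C3, C4, C7 and C8, so the loss of one ring bond leaves an open chain. The methoxy group stands on C4 and the furan ring on C8, and both stay where they are. C3 keeps its oxygen and ends up bonded to that oxygen and to C8 alone.

As drawn, from left to right, this step is an electrocyclic ring opening of a cyclobutenone to a vinylketene.

Where do the energies of this step come from? The saddle point and the minima on both sides were optimised at B3LYP-D3(BJ)/def2-SVP, and every other level is a single point on those same geometries. For the energies that come, barriers are counted from the reactant at its lowest located minimum; unless something else is named they are given in electronic energy, in the gas phase, at B3LYP-D3(BJ)/def2-SVP.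

What does each of the other levels do to the barrier? The dispersion term of the geometry's own level comes up for inspection to begin with: At B3LYP-D3(BJ)/def2-SVP, in electronic energy, the D3(BJ) dispersion term lowers the barrier, counted from the reactant at its lowest located minimum, by 1.8 kcal/mol. The next single point swaps functional and basis set at once, and going from B3LYP-D3(BJ)/def2-SVP to M06-2X/6-31G(d)//B3LYP-D3(BJ)/def2-SVP, in electronic energy in the gas phase, raises the barrier, counted from the reactant at its lowest located minimum, by 4.6 kcal/mol. Another single point swaps both again, and going from B3LYP-D3(BJ)/def2-SVP to ωB97X-D/6-311+G(d,p)//B3LYP-D3(BJ)/def2-SVP, in electronic energy in the gas phase, raises the barrier, counted from the reactant at its lowest located minimum, by 5.1 kcal/mol. The remaining single point brings the last one: going from B3LYP-D3(BJ)/def2-SVP to ωB97M-V/def2-TZVP//B3LYP-D3(BJ)/def2-SVP, in electronic energy in the gas phase, raises the barrier, counted from the reactant at its lowest located minimum, by 4.9 kcal/mol.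

How high, then, is the barrier itself at each level, taken in the same order? The reactant faces a barrier of 33.6 kcal/mol in electronic energy above the reactant at its lowest located minimum at B3LYP-D3(BJ)/def2-SVP in the gas phase. With the dispersion term taken out, the calculation gives a barrier of 35.3 kcal/mol in electronic energy above the reactant at its lowest located minimum at B3LYP/def2-SVP//B3LYP-D3(BJ)/def2-SVP in the gas phase. The step then carries a barrier of 38.2 kcal/mol in electronic energy above the reactant at its lowest located minimum at M06-2X/6-31G(d)//B3LYP-D3(BJ)/def2-SVP in the gas phase. The next single point on the same saddle point yields a barrier of 38.7 kcal/mol in electronic energy above the reactant at its lowest located minimum at ωB97X-D/6-311+G(d,p)//B3LYP-D3(BJ)/def2-SVP in the gas phase. The remaining one comes to a barrier of 38.5 kcal/mol in electronic energy above the reactant at its lowest located minimum at ωB97M-V/def2-TZVP//B3LYP-D3(BJ)/def2-SVP in the gas phase.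

One question remains: how does the open chain stand in energy against the four-membered ring? The geometry's own level returns a reaction energy of -2.9 kcal/mol in electronic energy between the separate, relaxed molecules of the two sides at B3LYP-D3(BJ)/def2-SVP in the gas phase. Taking the dispersion term out leaves a reaction energy of -2.4 kcal/mol in electronic energy between the separate, relaxed molecules of the two sides at B3LYP/def2-SVP//B3LYP-D3(BJ)/def2-SVP in the gas phase. The three other single points follow in the same order as before, and the first of them yields a reaction energy of 0.9 kcal/mol in electronic energy between the separate, relaxed molecules of the two sides at M06-2X/6-31G(d)//B3LYP-D3(BJ)/def2-SVP in the gas phase. Next comes a reaction energy of 1.5 kcal/mol in electronic energy between the separate, relaxed molecules of the two sides at ωB97X-D/6-311+G(d,p)//B3LYP-D3(BJ)/def2-SVP in the gas phase. The series closes with a reaction energy of 0.4 kcal/mol in electronic energy between the separate, relaxed molecules of the two sides at ωB97M-V/def2-TZVP//B3LYP-D3(BJ)/def2-SVP in the gas phase.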